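Exam question: follow the step `F[C:1]F.O=C[C:9](Br)=[CH2:5]>>O=C[C@@:9]1(Br)[C:1](F)(F)[CH2:5]1` along its path, and state where its transition state lies, how high its barrier is and how its new bonds change.

Answer. Two bonds have to be made, C1-C5 and C1-C9, and both start from the same atom, C1. C5-C9 drops to a single bond: it is drawn double in `[CH2:5]=[C:9](Br)C=O` and single in `O=C[C@:9]1(Br)[CH2:5][C:1]1(F)F`. In `F[C:1]F` the atom C1 is bonded to two fluorine atoms and to nothing else. C5 and C9 are the two carbons of the double bond. C5 is a methylene end, and it keeps its two hydrogens. C9 carries the bromine atom and the aldehyde group, and it keeps both. Each of these two carbons gets one new bond, to C1, and C1 goes from two bonds to four. On the right side C1 is bonded to two fluorine atoms, to C5 and to C9. The product on the right holds a three-membered ring. The carbon-fluorine bonds, the carbon-bromine bond and the aldehyde group are drawn alike on both sides.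

The step drawn here, read from left to right, is an addition of a singlet carbene to an alkene (cyclopropanation).

The calculated transition state has the s-cis shape: the oxygen of the carbonyl group on C9 stands on the same side of its bond to C9 as the double bond C5-C9.

Unless the sentence names something else, read every energy as electronic energy at B3LYP-D3(BJ)/def2-SVP in the gas phase and every barrier as measured from the complex of the two partners. By bond order is meant the Wiberg bond order in the IAO basis.

Where on the path does the transition state lie? 25% of the stretch of the path in which the bonds change lies before the transition state.

The atoms to look at now are C1, C5 and C9, through the bonds C1-C5 and C1-C9. 25% into the stretch of the path in which the bonds change, the electronic energy at B3LYP-D3(BJ)/def2-SVP in the gas phase stands at 2.1 kcal/mol above the complex of the two partners; C1-C5 is 2.14 Å long (bond order 0.33), C1-C9 is 2.71 Å long (0.20).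

How high is the barrier? For this step the calculation finds a barrier that comes to 2.1 kcal/mol in electronic energy above the complex of the two partners at B3LYP-D3(BJ)/def2-SVP in the gas phase. Beside it stands a barrier that comes to 7.1 kcal/mol in electronic energy above the complex of the two partners at ωB97M-V/def2-TZVP//B3LYP-D3(BJ)/def2-SVP in the gas phase.

How far have the forming bonds come at the transition state? At the transition state the two forming bonds stand, on average, at 26% of their change in bond order; under 40% counts as early and over 60% as late, so it is early; the per cent of the stretch measures something else, the place on the way.

Do C1-C5 and C1-C9 change together or one after the other? Along the path C1-C9 lags behind C1-C5. C1-C5 is half changed at 35% of the stretch of the path in which the bonds change, and C1-C9 is half changed at 68% of that stretch. The path has a single stage.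

The bond to look at next is C1-C9, with C1-C5 beside it. 75% into the stretch of the path in which the bonds change, the electronic energy at B3LYP-D3(BJ)/def2-SVP in the gas phase stands at 21.0 kcal/mol below the complex of the two partners; C1-C5 is 1.47 Å long (bond order 1.03), C1-C9 is 2.11 Å long (0.50). At 75% of that stretch the path is not yet at its end: the energy there lies 27.1 kcal/mol above the minimum at the product end of the path. The whole step has a reaction energy of -48.1 kcal/mol in electronic energy between the minima at the two ends of the path at B3LYP-D3(BJ)/def2-SVP in the gas phase.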